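`CC(=O)Oc1c[c:4]([O:5][CH2:8][CH:2]=[CH2:1])[cH:6][cH:9][cH:3]1>>CC(=O)OC1=C[C:4](=[O:5])[C@H:6]([CH2:1][CH:2]=[CH2:8])[CH:9]=[CH:3]1` is the acetoxy member, `CCc1c[c:4]([O:5][CH2:8][CH:2]=[CH2:1])[cH:6][cH:9][cH:3]1>>CCC1=C[C:4](=[O:5])[C@@H:6]([CH2:1][CH:2]=[CH2:8])[CH:9]=[CH:3]1` the ethyl member. The two reactions shown share their class: either one, taken from left to right as drawn, is a Claisen-type [3,3]-sigmatropic rearrangement of an allyl vinyl or allyl aryl ether, sulfide or amine.

Only change between the two: the acetoxy member has an acetoxy group on a ring carbon, and the ethyl member has an ethyl group on that same ring carbon. Left-hand side of each reaction: a benzene ring with O5 on C4, and O5 carrying an allyl chain through C8, with C2 and C1 at its end. Right-hand side: a six-membered ring ketone, with O5 as the carbonyl oxygen on C4, and C6 carrying one hydrogen plus the allyl chain, now attached through C1.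

Same bond changes in both. C6-C1 forms and O5-C8 breaks. C4-O5 rises to a double bond, C8-C2 rises to a double bond, and C9-C3 rises to a double bond. C2-C1 drops to a single bond, C6-C4 drops to a single bond, and C6-C9 drops to a single bond.

Where the group sits, on both sides: on neither C4 nor C6. Its ring carbon is bonded to C3 and to an unlabelled ring carbon that is bonded to C4, and it lies across the ring from C6.

The reaction energies compared are electronic ones, for the gas phase; structures are not part of the comparison: reactants and products are those optimised at B3LYP-D3(BJ)/def2-SVP for both levels; lower means more negative or less positive, and a lower member is named only where the two differ by more than 1.0 kcal/mol; both reaction energies are defined alike: the difference between the reactant and the product, each at its lowest located minimum, with the left-hand side subtracted. Taken at B3LYP-D3(BJ)/def2-SVP, the reaction energy is 8.8 kcal/mol in the acetoxy member's case and 8.4 kcal/mol in the ethyl member's; with a difference of 0.4 kcal/mol no lower member is named. The acetoxy member's reaction energy at ωB97M-V/def2-TZVP amounts to 8.1 kcal/mol, the ethyl member's to 6.8 kcal/mol: the ethyl member is lower in reaction energy by 1.3 kcal/mol. The difference, the ethyl member's reaction energy less the acetoxy member's, is what a formal exchange would cost or give: the ethyl member's reaction forwards together with the acetoxy member's backwards. On going from B3LYP-D3(BJ)/def2-SVP to ωB97M-V/def2-TZVP the reaction energy of the acetoxy member shifts by -0.7 kcal/mol, the one of the ethyl member by -1.6 kcal/mol: the difference goes from -0.4 kcal/mol to -1.3 kcal/mol, a change of 0.9 kcal/mol. From 1,490 reactions of this class 1,459 pairs were formed and counted: the median shift of a reaction energy is 1.1 kcal/mol in size, the median change of a difference 0.7 kcal/mol; eight in ten differences change by 1.5 kcal/mol or less; for the 1,071 pairs that can be ranked at B3LYP-D3(BJ)/def2-SVP, the ranking at ωB97M-V/def2-TZVP is the same in 929, reversed in 1 and too close to call in 141; this pair is one of the pairs counted for the class. On a further pair from this class, the difference at ωB97M-V/def2-TZVP can be put equal to the one at B3LYP-D3(BJ)/def2-SVP, a rule that is off by 1.5 kcal/mol or less eight times out of ten; of the 1,071 ranked pairs the ranking survives in 929; for a single reaction energy the median shift is 1.1 kcal/mol: above a difference's 0.7 kcal/mol, yet under twice that; what is measured is the change of level, not the error of either level. The rule, applied to this pair, misses by 0.9 kcal/mol, within the 1.5 kcal/mol allowed; at B3LYP-D3(BJ)/def2-SVP no lower member can be named, while at ωB97M-V/def2-TZVP the ethyl member lies lower.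

How often such an estimate holds was counted on some computed cases of the class; for further cases it may hold less often.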